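I begin with the drawing: `COc1ccc([N:6]=[N+:4]=[N-:9])cc1.C/[CH:5]=[CH:1]\C=O>>COc1ccc([N:6]2[N:4]=[N:9][C@@H:5](C)[C@H:1]2C=O)cc1`. N6 is the azide nitrogen that carries the aryl ring, and that ring has a methoxy group para to it. N4 is the middle nitrogen. N9 is the terminal nitrogen and carries no other group. On the other partner, C5 carries the methyl group. C1 carries the aldehyde group. C1 and C5 are joined by the double bond. N6-C1 forms. N9-C5 forms. C1-C5 drops to a single bond. N6-N4 drops to a single bond. I count N6, N4, N9, C5 and C1, and that gives a five-membered ring in the product. The step drawn here, read from left to right, is a 1,3-dipolar cycloaddition of an azide to an alkene.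

Now, what should the climb cost? From the structures one would expect the aldehyde group to draw electron density from the alkene. The forecaster reasoned that the methoxy group would push density toward N6. It judged the pairing of N6 with C1 and N9 with C5 to be opposite to the match from that polarization. The forecaster expected the azide to lose its linear stabilization. It expected the aryl ring to twist out of conjugation. It expected the alkene partner to lose its conjugation as both carbons turn saturated. The methyl group on C5 should also stand in the way of the forming bond. All of these costs should add to the barrier. The forecaster thought the reaction should release energy since two pi bonds would be traded for two sigma bonds in a five-membered ring. It reasoned that lost conjugation and the poor match would offset part of that gain.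

Now I need a number. The level is ωB97M-V/def2-TZVP//B3LYP-D3(BJ)/def2-SVP in the gas phase, the energies are given in electronic energy and a barrier is counted from the separated molecules, unless something else is named. The saddle point gives a barrier of 18.1 kcal/mol above the separated molecules, in electronic energy at ωB97M-V/def2-TZVP//B3LYP-D3(BJ)/def2-SVP in the gas phase. The blind forecast of 22.5 kcal/mol for the barrier in electronic energy above the separated molecules at ωB97M-V/def2-TZVP//B3LYP-D3(BJ)/def2-SVP in the gas phase proved 4.4 kcal/mol too high.

I keep the structures and change the method. Level after level on the same structures (the saddle point and the minima on both sides, from B3LYP-D3(BJ)/def2-SVP), the barrier in electronic energy above the separated molecules in the gas phase reads 12.6 kcal/mol at B3LYP-D3(BJ)/def2-SVP, 20.2 kcal/mol at M06-2X/def2-TZVP, 12.3 kcal/mol at PBE0-D3(BJ)/def2-SVP, 20.0 kcal/mol at ωB97X-D/def2-TZVP and 18.1 kcal/mol at ωB97M-V/def2-TZVP. Now I set each against the level that made the geometries. Going from B3LYP-D3(BJ)/def2-SVP to M06-2X/def2-TZVP//B3LYP-D3(BJ)/def2-SVP, in electronic energy in the gas phase, raises the barrier, counted from the separated molecules, by 7.6 kcal/mol. Next, going from B3LYP-D3(BJ)/def2-SVP to ωB97X-D/def2-TZVP//B3LYP-D3(BJ)/def2-SVP, in electronic energy in the gas phase, raises the barrier, counted from the separated molecules, by 7.4 kcal/mol. Then, going from B3LYP-D3(BJ)/def2-SVP to PBE0-D3(BJ)/def2-SVP//B3LYP-D3(BJ)/def2-SVP, in electronic energy in the gas phase, moves the barrier, counted from the separated molecules, by 0.3 kcal/mol: the two values count as about the same.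

I turn to the surroundings of the molecules. At B3LYP-D3(BJ)/def2-SVP, in electronic energy, a conductor-like polarizable continuum model of acetonitrile in place of the gas phase moves the barrier, counted from the separated molecules, by 0.7 kcal/mol: the two values count as about the same. I try a second model: at B3LYP-D3(BJ)/def2-SVP, in electronic energy, the SMD (solvation model based on density) continuum model of acetonitrile in place of the gas phase moves the barrier, counted from the separated molecules, by 0.6 kcal/mol: the two values count as about the same. I change the solvent. At B3LYP-D3(BJ)/def2-SVP, in electronic energy, a conductor-like polarizable continuum model of toluene in place of the gas phase moves the barrier, counted from the separated molecules, by 0.4 kcal/mol: the two values count as about the same. One more swap: at B3LYP-D3(BJ)/def2-SVP, in electronic energy, the SMD (solvation model based on density) continuum model of toluene in place of the gas phase moves the barrier, counted from the separated molecules, by 0.6 kcal/mol: the two values count as about the same.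

Where does the step lead? The path closes with a reaction energy of -23.0 kcal/mol between the minima at the two ends of the path, in electronic energy at ωB97M-V/def2-TZVP//B3LYP-D3(BJ)/def2-SVP in the gas phase. The geometry's own level gives a reaction energy of -16.7 kcal/mol between the minima at the two ends of the path, in electronic energy at B3LYP-D3(BJ)/def2-SVP in the gas phase. The two sides show a reaction energy of -28.4 kcal/mol between the separate, relaxed molecules of the two sides, in electronic energy at ωB97M-V/def2-TZVP//B3LYP-D3(BJ)/def2-SVP in the gas phase. The blind forecast of -21.0 kcal/mol for the reaction energy in electronic energy between the separate, relaxed molecules of the two sides at ωB97M-V/def2-TZVP//B3LYP-D3(BJ)/def2-SVP in the gas phase proved 7.4 kcal/mol too high.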